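Which number do I quote as "the barrier" of this step?

Let us begin with the drawing: `O=[C:4]1[CH:8]=[C:3](OC(F)(F)F)[C@H:5]1F>>O=[C:4]=[CH:8]/[C:3](OC(F)(F)F)=[CH:5]/F`. The reactant holds a four-membered ring. In that ring, C4 carries the carbonyl oxygen, C5 carries a fluorine and a hydrogen, and C3 carries the trifluoromethoxy group. C8 bears a hydrogen and stands between C4 and C3. Reading across the arrow, C4-C5 breaks, C4-C8 rises to a double bond, C3-C5 rises to a double bond, and C8-C3 drops to a single bond.

The step drawn here, read from left to right, is an electrocyclic ring opening of a cyclobutenone to a vinylketene.

Before any number, consider what the structures suggested to a forecaster. The forecaster reasoned that the fluorine on C5 would rotate outward as the ring opened. It expected that outward motion to shave the barrier relative to the parent ring. The forecaster reasoned that the opening would set the release of the small ring against the lost C4-C5 bond and the cumulated ketene. It expected that balance to tip slightly uphill.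

Now for the convention behind the numbers: the level is ωB97M-V/def2-TZVP//B3LYP-D3(BJ)/def2-SVP in the gas phase and the energies are given in electronic energy, unless something else is named; a barrier is counted from the reactant at its lowest located minimum. On that footing the saddle point stands at a 25.2 kcal/mol barrier in electronic energy above the reactant at its lowest located minimum at ωB97M-V/def2-TZVP//B3LYP-D3(BJ)/def2-SVP in the gas phase. The blind forecast of 25.0 kcal/mol for the barrier in electronic energy above the reactant at its lowest located minimum at ωB97M-V/def2-TZVP//B3LYP-D3(BJ)/def2-SVP in the gas phase lies 0.2 kcal/mol under the calculated value and counts as a hit.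

That is one correct answer, and there are others for the same saddle point. With zero-point energy the step has a 23.6 kcal/mol barrier in electronic energy with zero-point energy above the reactant at its lowest located minimum at ωB97M-V/def2-TZVP//B3LYP-D3(BJ)/def2-SVP in the gas phase.

The enthalpy of activation is the difference in enthalpy between the transition state and the reactant, with vibrational and thermal energy included. This step carries a 23.5 kcal/mol barrier in enthalpy above the reactant at its lowest located minimum at ωB97M-V/def2-TZVP//B3LYP-D3(BJ)/def2-SVP in the gas phase.

Free energy brings a 23.7 kcal/mol barrier in free energy (harmonic, 1 atm) above the reactant at its lowest located minimum at ωB97M-V/def2-TZVP//B3LYP-D3(BJ)/def2-SVP in the gas phase. The treatment of the low modes yields a 23.6 kcal/mol barrier in free energy (low modes after Grimme, 1 atm) above the reactant at its lowest located minimum at ωB97M-V/def2-TZVP//B3LYP-D3(BJ)/def2-SVP in the gas phase. For the standard state, the two treatments show a 23.7 kcal/mol barrier in free energy (harmonic, 1 M) above the reactant at its lowest located minimum at ωB97M-V/def2-TZVP//B3LYP-D3(BJ)/def2-SVP in the gas phase and a 23.6 kcal/mol barrier in free energy (low modes after Grimme, 1 M) above the reactant at its lowest located minimum at ωB97M-V/def2-TZVP//B3LYP-D3(BJ)/def2-SVP in the gas phase.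

You should also ask where the count starts. One molecule reacts here, and the end of the path offers a starting point of its own. Counted from there, the step has a 25.2 kcal/mol barrier in electronic energy above the minimum at the reactant end of the path at ωB97M-V/def2-TZVP//B3LYP-D3(BJ)/def2-SVP in the gas phase.

So where does the step lead? The path ends with a reaction energy of 2.7 kcal/mol in electronic energy between the minima at the two ends of the path at ωB97M-V/def2-TZVP//B3LYP-D3(BJ)/def2-SVP in the gas phase. The two sides show a reaction energy of 2.7 kcal/mol in electronic energy between the separate, relaxed molecules of the two sides at ωB97M-V/def2-TZVP//B3LYP-D3(BJ)/def2-SVP in the gas phase. The same two minima also show a reaction energy of -0.2 kcal/mol in electronic energy between the minima at the two ends of the path at B3LYP-D3(BJ)/def2-SVP in the gas phase. The blind forecast of 2.0 kcal/mol for the reaction energy in electronic energy between the separate, relaxed molecules of the two sides at ωB97M-V/def2-TZVP//B3LYP-D3(BJ)/def2-SVP in the gas phase lies 0.7 kcal/mol under the calculated value and counts as a hit.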